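`[Rh+2:2]<-1<-2<-3<-4([O:4]C(C(C)(C)C)=[O:1])(<-[c]5([c-]4(C)[c]3([c]2([c]51C)C)C)C)<-[n:5]1ccccc1-c1cnc2[nH]cc(c2[cH:6]1)C(=O)OC`

A: On both sides of this step the pyridine ring stays on Rh2 through N5, and the fused pair of rings keeps its methyl ester and the hydrogen on its pyrrole nitrogen.

B: Show me the whole step.

A: Here it is: `[Rh+2:2]<-1<-2<-3<-4([O:4]C(C(C)(C)C)=[O:1])(<-[c]5([c-]4(C)[c]3([c]2([c]51C)C)C)C)<-[n:5]1ccccc1-c1cnc2[nH]cc(c2[cH:6]1)C(=O)OC>>[Rh+2:2]<-1<-2<-3<-45(<-[n:5]6c(-c7[c:6]5c5c([nH]cc5C(=O)OC)nc7)cccc6)(<-[c]5(C)[c-]1([c]2([c]4([c]35C)C)C)C)<-[O:4]=C([OH:1])C(C)(C)C`. Behind both geometries and energies stands OrbMol v2, a neural network potential.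

B: What sits on the metal?

A: At the start Rh2 holds pentamethylcyclopentadienyl and pivalate. The pivalate reaches the metal through O4, and O1 is the carbonyl oxygen of that same group. Arrows in the drawing mark ligand atoms that lend electrons to the metal, and arrows from neighbouring carbons stand for one side-on hold. The complex carries one positive charge overall, and the counterion was left out.

B: Which atoms move?

A: By the drawing, Rh2-C6 and H6-O1 form, and C6-H6 breaks. C6 belongs to the six-membered ring of the fused pair, between the carbon holding the pyridine and a fusion carbon. The final drawing has a new five-membered ring of Rh2, N5, two carbons and C6, and pivalic acid stays on the metal through O4, with the former H6 on O1. What happens here is a carbon-hydrogen cleavage at rhodium in which a bound carboxylate takes the hydrogen.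

B: The drawing leaves one thing open. Does C6 feel the metal before its hydrogen leaves?

A: At the start C6 touches Rh2, although the drawing gives no bond. Rh2-C6 is 2.60 Å in the starting form, 2.24 Å at the top of the barrier and 2.06 Å in the final form.

B: And how is the hydrogen shared between C6 and O1?

A: C6-H6 is 1.10 Å in the starting form and 1.34 Å at the top of the barrier. At the top of the barrier H6-O1 is 1.31 Å, in the final form 0.98 Å. At the top of the barrier the angle C6-H6-O1 comes to 163°.

B: Do the atoms already on the metal keep their places meanwhile?

A: Rh2-N5 is 2.11 Å in the starting form, 2.09 Å at the top of the barrier and 2.07 Å in the final form. At the top of the barrier Rh2-O4 comes to 2.09 Å; it is 2.03 Å in the starting form and 2.16 Å in the final form.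

B: What are the angles at the metal?

A: The angle N5-Rh2-C6 is 76° at the top of the barrier and 78° in the final form. The angle O4-Rh2-C6 measures 101° at the top of the barrier.

B: What stands behind the energies?

A: OrbMol v2 aims to copy ωB97M-V/def2-TZVPD, and a small network taught at this level on like steps corrected its electronic energies. The electronic energies hold no zero-point energy, while a hydrogen moves in this step.

B: How tall is the climb?

A: The scale is gas-phase electronic energy, from the starting form. The path crosses a saddle point 6.0 kcal/mol above the start. The path began from a single starting conformer.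

B: Which form serves as the zero?

A: The barrier is counted from the form with a free carboxylate arm, not from the chelate.

B: And where does the step end?

A: The end lies 9.8 kcal/mol below the start. The profile also carries 15.8 kcal/mol for the reverse step.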